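`O=C(C(F)(F)F)[C:8]#[N+:2][S-:1].C/[N:6]=[CH:4]/CC(F)F`

What actually changes, atom by atom, when these two molecules become one?

Start with the groups at the reacting atoms, which the drawing gives directly: a trifluoroacetyl group sits on C8, a methyl group sits on N6, and C4 carries a hydrogen and a chain of one methylene leading to a carbon with two fluorines: `O=C(C(F)(F)F)[C:8]#[N+:2][S-:1].C/[N:6]=[CH:4]/CC(F)F>>C[N:6]1[S:1][N:2]=[C:8](C(=O)C(F)(F)F)[C@@H:4]1CC(F)F`.

As drawn, from left to right, this step is a 1,3-dipolar cycloaddition of a nitrile sulfide to an imine. This way round is one of two ways in which these two partners could add; calculation alone does not settle which way such partners take in an experiment.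

The nitrile sulfide `O=C([C:8]#[N+:2][S-:1])C(F)(F)F` is a three-atom chain: S1 stands at the end with a formal negative charge, it is joined to N2 with a formal positive charge, and N2 is tied to C8 by a triple bond. The imine `C/[N:6]=[CH:4]/CC(F)F` has its double bond between C4 and N6. The product, `CN1SN=C(C(=O)C(F)(F)F)[C@@H]1CC(F)F`, is a single five-membered ring of one sulfur, two nitrogens and two carbons, and it carries no formal charges.

Two new bonds close that ring: C8-C4 forms between the nitrile carbon and the imine carbon, and S1-N6 forms between the sulfur end and the imine nitrogen. No link between any two atoms is lost outright. C8-N2 drops to a double bond, and C4-N6 drops to a single bond. C4 now has bonds to C8, N6, the chain and its hydrogen, and the product is drawn with one defined configuration at that carbon.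

By reaction energy is meant the difference between the separate, relaxed molecules of the two sides; the two levels differ in how the energy is computed, not in the structures: the geometries are those of B3LYP-D3(BJ)/def2-SVP; the energies are electronic, in the gas phase. This step's reaction energy reads -34.9 kcal/mol at B3LYP-D3(BJ)/def2-SVP and -45.3 kcal/mol at ωB97M-V/def2-TZVP; that is a shift of -10.4 kcal/mol. Among the 69 steps counted for this class, the same change of level shifts the reaction energy by -5.4 kcal/mol in the median, by -6.8 kcal/mol to -4.4 kcal/mol in eight of ten; this step is not among those counted; it lies under that span. On a further step of the class, its reaction energy at B3LYP-D3(BJ)/def2-SVP less 5.4 kcal/mol stands for the one at ωB97M-V/def2-TZVP, usually to within 1.4 kcal/mol (how far that span reaches from its median); the margin tells how well the one level can stand in for the other in this class, not how accurate either is. This step by the rule: -34.9 kcal/mol less 5.4 kcal/mol comes to -40.3 kcal/mol, where ωB97M-V/def2-TZVP gives -45.3 kcal/mol, a gap of 5.0 kcal/mol, outside the margin.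

How often such an estimate holds was counted on some computed cases of the class; for further cases it may hold less often.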